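Two bonds have to break in `C[c:9]1[n:5][n:8](-c2ccc(Cl)cc2)[c:1](=O)[o:7]1>>C[C:9]#[N+:5][N-:8]c1ccc(Cl)cc1.O=[C:1]=[O:7]`: C9-O7 and N8-C1. The step drawn here, read from left to right, is a loss of carbon dioxide from a 1,3,4-oxadiazol-2(3H)-one to a nitrile imine. The reactant is built on a single five-membered ring whose atoms run C9, N5, N8, C1, O7 and back to C9. The two breaking bonds share no atom: O7 and C1 are directly bonded on one side of the ring, and on the other side N5 stands between C9 and N8. Cutting C9-O7 and N8-C1 therefore divides the ring into two parts, a chain of three atoms, C9, N5 and N8, and a pair, C1 and O7. The chain ends up in the nitrile imine and the pair ends up in carbon dioxide. No two atoms that stand apart in the reactant become bonded in the products, so the step as drawn forms no bond between new partners. C9-N5 rises to a triple bond in the nitrile imine. C1-O7 rises to a double bond, and C1 then has two double bonds to oxygen, one to O7 and one to the oxygen that it already bears outside the ring as a carbonyl group. N5 and N8 stay joined. The reactant as drawn has no formal charges, whereas the nitrile imine carries a formal positive charge on N5 and a formal negative charge on N8; carbon dioxide has none. The groups at the reacting atoms are few. C9 bears a methyl group, which stays on C9 in the product. N8 bears a phenyl ring with a chlorine atom para to the point of attachment, and this ring stays on N8. N5 bears no substituent, its two neighbours being C9 and N8 on both sides of the arrow. C9 goes from three neighbours to two, the methyl carbon and N5. N8 goes from three neighbours to two, N5 and the phenyl carbon. C1 goes from three neighbours to two, both of them oxygen atoms. O7 goes from two neighbours to one, C1. How far a bond has come means the share that it has made of its change in Wiberg bond order between the path's two ends; energies are electronic, at B3LYP-D3(BJ)/def2-SVP, in the gas phase, counted from the minimum at the reactant end of the path. This step's barrier is 54.1 kcal/mol and its reaction energy +37.9 kcal/mol. The saddle point in numbers: C9-O7 2.29 Å (bond order 0.15) and N8-C1 1.77 Å (bond order 0.53). 70%: so far, on the mean, the two breaking bonds have come at the saddle point; over 44 steps of the class, computed alike, the median is 70%, and the middle eight tenths run from 68% to 70%: this step lies at the upper edge of that span, within a point of its end. Halved at the median of their reaction energies, +37.1 kcal/mol, these steps show a median of 70% at the saddle points of the less uphill half and of 70% in the other half: within a point of each other: in this class the two halves do not part; this step is of the more uphill half. The 116 classes computed alike, cut in three by their median reaction energies: in the most downhill third (-107.7 kcal/mol to -31.9 kcal/mol) the classes' saddle points lie at a median of 27%, in the middle third at 40%, in the third at the uphill end (-6.0 kcal/mol to +37.8 kcal/mol) at 51%; this step's class, at +37.1 kcal/mol, is of the last third; for related steps textbooks know this direction, the more downhill the earlier the saddle point, as the Hammond postulate. Over the steps of this step's class the bond in C9-O7's place is the further along at the saddle point in 98 of every 100, the one in N8-C1's place in 0; in 2 the two are level or no call can be made; in this step C9-O7 is the further along. In this step's class the bonds have come within 2 points of the class's median in eight of ten or more of the steps: so much to allow for on a next step of the class.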